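Start with the groups on the reacting atoms, and read them off this drawing: `COC[N:3]=[N+:7]=[N-:4].c1coc(C[C:8]#[CH:9])n1>>COC[n:3]1[n:7][n:4][c:8](Cc2ncco2)[cH:9]1`. On the left, N3 carries a methoxymethyl group, N7 stands next to it in the chain, and N4 is the chain's end. What sits on the other partner? C9 is the alkyne carbon at the end of the chain and bears one hydrogen, and C8 carries a methylene group that links to a five-membered ring with one oxygen and one nitrogen in it. Which bonds must form? Compare the two sides and you find N3-C9 and N4-C8. The product holds a new five-membered ring of three nitrogens and two carbons, with the methoxymethyl group on a nitrogen and the methylene group on a carbon. The step drawn here, read from left to right, is a 1,3-dipolar cycloaddition of an azide to an alkyne.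

Now you need a level of theory. The saddle point and the minima on both sides were optimised at B3LYP-D3(BJ)/def2-SVP, and every other level you meet in this case is a single point on those geometries. How high is the barrier? And how far does that number differ from level to level? Unless something else is named, an energy here is an electronic energy at B3LYP-D3(BJ)/def2-SVP in the gas phase and a barrier is counted from the separated molecules. For this step the calculation gives a barrier of 13.2 kcal/mol at B3LYP-D3(BJ)/def2-SVP in the gas phase, in electronic energy, above the separated molecules. Across the whole step it finds a -77.8 kcal/mol reaction energy at B3LYP-D3(BJ)/def2-SVP in the gas phase, in electronic energy, between the separate, relaxed molecules of the two sides.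

What does the dispersion term contribute to that barrier? At B3LYP-D3(BJ)/def2-SVP, in electronic energy, the D3(BJ) dispersion term lowers the barrier, counted from the separated molecules, by 5.8 kcal/mol. With the term taken away, you are left with a barrier of 19.0 kcal/mol at B3LYP/def2-SVP//B3LYP-D3(BJ)/def2-SVP in the gas phase, in electronic energy, above the separated molecules. For the whole step, that calculation has a -71.8 kcal/mol reaction energy at B3LYP/def2-SVP//B3LYP-D3(BJ)/def2-SVP in the gas phase, in electronic energy, between the separate, relaxed molecules of the two sides.

Next comes another functional, on the same basis set and with the same dispersion term. What do you find there? The computed result is a barrier of 12.9 kcal/mol at PBE0-D3(BJ)/def2-SVP//B3LYP-D3(BJ)/def2-SVP in the gas phase, in electronic energy, above the separated molecules. Beside it stands a -87.2 kcal/mol reaction energy at PBE0-D3(BJ)/def2-SVP//B3LYP-D3(BJ)/def2-SVP in the gas phase, in electronic energy, between the separate, relaxed molecules of the two sides. From B3LYP-D3(BJ)/def2-SVP to PBE0-D3(BJ)/def2-SVP//B3LYP-D3(BJ)/def2-SVP the barrier, counted from the separated molecules, moves by 0.3 kcal/mol: the two values count as about the same; both barriers are in electronic energy in the gas phase.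

Now the basis set changes as well, and three levels remain, one functional after another. What does the first of them hold? Its single points yield a barrier of 21.3 kcal/mol at M06-2X/def2-TZVP//B3LYP-D3(BJ)/def2-SVP in the gas phase, in electronic energy, above the separated molecules. For the whole step you have a -73.6 kcal/mol reaction energy at M06-2X/def2-TZVP//B3LYP-D3(BJ)/def2-SVP in the gas phase, in electronic energy, between the separate, relaxed molecules of the two sides. From B3LYP-D3(BJ)/def2-SVP to M06-2X/def2-TZVP//B3LYP-D3(BJ)/def2-SVP the barrier, counted from the separated molecules, rises by 8.1 kcal/mol; both barriers are in electronic energy in the gas phase.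

And the second? Here you write down a barrier of 20.8 kcal/mol at ωB97X-D/def2-TZVP//B3LYP-D3(BJ)/def2-SVP in the gas phase, in electronic energy, above the separated molecules, and next to it goes a -75.9 kcal/mol reaction energy at ωB97X-D/def2-TZVP//B3LYP-D3(BJ)/def2-SVP in the gas phase, in electronic energy, between the separate, relaxed molecules of the two sides. From B3LYP-D3(BJ)/def2-SVP to ωB97X-D/def2-TZVP//B3LYP-D3(BJ)/def2-SVP the barrier, counted from the separated molecules, rises by 7.6 kcal/mol; both barriers are in electronic energy in the gas phase.

One level is left. The calculation arrives at a barrier of 18.8 kcal/mol at ωB97M-V/def2-TZVP//B3LYP-D3(BJ)/def2-SVP in the gas phase, in electronic energy, above the separated molecules. The two sides of the step stand apart by a -76.9 kcal/mol reaction energy at ωB97M-V/def2-TZVP//B3LYP-D3(BJ)/def2-SVP in the gas phase, in electronic energy, between the separate, relaxed molecules of the two sides. From B3LYP-D3(BJ)/def2-SVP to ωB97M-V/def2-TZVP//B3LYP-D3(BJ)/def2-SVP the barrier, counted from the separated molecules, rises by 5.6 kcal/mol; both barriers are in electronic energy in the gas phase.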